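In `c1(-n2c(c([c:8](c3nccnc23)[O-:9])CCCC)=O)ccccc1.C[CH2:2][Br:6]>>c1(=O)c(CCCC)[c:8](c2c(nccn2)n1-c1ccccc1)[O:9][CH2:2]C.[Br-:6]` the bond O9-C2 has to form and the bond C2-Br6 has to break. The drawing shows a displacement of halide from an alkyl halide by an aryloxide. In the reactants O9 is the negatively charged oxygen on the ring carbon C8, and C2 is the methylene carbon of the bromoethane, bonded to Br6. In the products O9 joins C8 to C2, and Br6 is a bromide ion. How high does the saddle point between these two pictures lie? In which kind of energy is that height quoted, and from where is it counted?

For the first answer, gas-phase electronic energy is meant, measured from the separated molecules, where nothing else is named. The neural network potential OrbMol v2 yielded both geometries and energies. For this step the saddle point carries a 6.6 kcal/mol barrier, in electronic energy, above the isolated molecules. A single starting conformer lies behind the barrier.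

Electronic energy is the bare kind, and the next kind available for this step is free energy, with its low modes treated after Grimme. That treatment counts each vibration as something between a plain oscillator and a free rotor, closer to the rotor the softer the vibration. The barrier from the isolated molecules grows by 13.1 kcal/mol once free energy (low modes treated after Grimme, 1 atm and 298 K) is used instead of electronic energy. The same saddle point then has a 19.7 kcal/mol barrier, in free energy, above the separated molecules.

From where else can the count begin? Two partners offer a second zero, and on it the saddle point has an 18.2 kcal/mol barrier, in electronic energy, above the partners' complex. Counting from the complex of both partners instead of the separated molecules adds 11.6 kcal/mol to the electronic barrier. In free energy, the second zero gives an 18.9 kcal/mol barrier, in free energy, above the complex of both partners. The potential approximates ωB97M-V with def2-TZVPD.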